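Notes to self on the ring closure `C/[C:3](N)=[N:1]/C[C:6](O)=[O:5]>>C[C@@:3]1(N)[O:5][C@:6]2(O)C[N:1]21`. Start with what is drawn in `C/[C:3](N)=[N:1]/C[C:6](O)=[O:5]`. C3 carries a methyl group and an amino group and is double-bonded to N1. N1 is joined through one methylene carbon to C6, and C6 is the carbon of the carboxylic acid group, with a hydroxyl group and the doubly bonded O5 on it. In the product `C[C@@:3]1(N)[O:5][C@:6]2(O)C[N:1]21` two new bonds appear: C6-N1 forms and C3-O5 forms. The reacting atoms N1, C3, O5 and C6 make a ring of four atoms. N1, the methylene carbon and C6 make a ring of three atoms that shares the C6-N1 edge with the four-membered one. As drawn, C3-N1 drops to a single bond and C6-O5 drops to a single bond. No bond breaks.

What would one guess from the drawing alone? The forecaster reasoned that the bicyclic product gives up both double bonds and should be costly to make. It reasoned that the transition state should therefore look like the product and come late. On the sequence, the forecaster judged N1 to be the best nucleophile in the molecule, and it thought that C6 would be within easy reach of it. The forecaster pictured the contact between C3 and O5 as the awkward closure of the four-membered ring. It expected N1 to add to C6 at the start, with O5 expected to swing onto C3 only past the saddle point. The forecaster concluded that the path would run in two stages through its single transition state. The barrier was expected to be very high, given the four-centre arrangement and a medium that the forecaster thought would not stabilise separated charge.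

Conventions, so I do not have to look them up again: energies are given in electronic energy at B3LYP-D3(BJ)/def2-SVP in the gas phase, unless something else is named, and a barrier is counted from the minimum at the reactant end of the path. Also, bond orders are Wiberg bond orders in the IAO basis and charges are IAO charges.

Now walk along the path and watch the two forming bonds side by side. A good place to stop on the climb is the middle of the stretch, where the calculation gives this state of the molecule: at 49% of the stretch of the path in which the bonds change the electronic energy at B3LYP-D3(BJ)/def2-SVP in the gas phase is 61.9 kcal/mol above the minimum at the reactant end of the path, with C6-N1 at 1.73 Å (bond order 0.43), C3-O5 at 2.06 Å (0.16). Where is the top? The calculation says that the transition state lies at 67% of the stretch of the path in which the bonds change. On its position, the blind forecast that the transition state would be late holds: judged by how far the bond changes have come, the transition state is late. At that point C6-N1 is further along than C3-O5 at the transition state.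

How high is the top? The calculation gives a barrier of 66.8 kcal/mol in electronic energy above the minimum at the reactant end of the path at B3LYP-D3(BJ)/def2-SVP in the gas phase. A single-point check on the same geometries gives a barrier of 63.0 kcal/mol in electronic energy above the minimum at the reactant end of the path at ωB97M-V/def2-TZVP//B3LYP-D3(BJ)/def2-SVP in the gas phase. On the height: the blind forecast of 55.0 kcal/mol for the barrier in electronic energy above the minimum at the reactant end of the path at B3LYP-D3(BJ)/def2-SVP in the gas phase came out 11.8 kcal/mol too low.

Next, look at the product end of the stretch and check both new bonds of the four-membered ring again; the calculation finds that at 97% of the stretch of the path in which the bonds change the electronic energy at B3LYP-D3(BJ)/def2-SVP in the gas phase is 61.1 kcal/mol above the minimum at the reactant end of the path, with C6-N1 at 1.50 Å (bond order 0.84), C3-O5 at 1.60 Å (0.72).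

Two questions remain about how the bond changes are spread over the path. On the sequence: the blind forecast that C6-N1 would change before C3-O5 along the path has the numbers leaning in its favour: they put C6-N1 ahead, though not by enough on every measure for a firm call. On the number of stages: the forecast that the path would run in two stages does not hold: along the path the bonds change in one stage.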